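`c1ccc(C2([S@H+:9][SiH2-:2])CC2)cc1`

Start with the bonds you have to make and break: Si2-H9 forms and S9-H9 breaks in `c1ccc(C2([S@H+:9][SiH2-:2])CC2)cc1>>c1ccc(C2([S:9][SiH3:2])CC2)cc1`. The step drawn here, read from left to right, is a shift of a hydrogen from sulfur to silicon in the Lewis adduct of a silylene with a single thiol molecule, the second half of the insertion into the S-H bond, computed in the gas phase. What do you have on the left? You have a three-membered carbon ring, and one of its carbons carries both a phenyl ring and S9. That sulfur has three neighbours as drawn, namely the ring carbon, Si2 and H9, and it bears a formal positive charge. Si2 bears the formal negative charge, and besides S9 it has two hydrogens of its own. The two charges stand on neighbouring atoms, and the molecule as a whole is neutral. And on the right? The ring carbon now carries a neutral sulfide, in which S9 has two neighbours, the ring carbon and Si2. Si2 has four neighbours: S9 and three hydrogens, with the former H9 among them. Where are the formal charges on this side? The product is drawn with none on any atom. A reaction energy is the difference between the reactant and the product, each at its lowest located minimum; both levels are run on one set of geometries, from B3LYP-D3(BJ)/def2-SVP; all energies are electronic energies in the gas phase. At B3LYP-D3(BJ)/def2-SVP this step's reaction energy is -44.1 kcal/mol; at ωB97M-V/def2-TZVP it is -45.2 kcal/mol, a shift of -1.1 kcal/mol. For this class (141 counted steps), the shift has its median at -1.7 kcal/mol; -2.5 kcal/mol to -0.9 kcal/mol holds eight of ten; this step, one of those counted, lies inside that span. For a further step of this class, the reaction energy at ωB97M-V/def2-TZVP is estimated as the one at B3LYP-D3(BJ)/def2-SVP less 1.7 kcal/mol, give or take 0.8 kcal/mol, that span's farthest reach from its median; it is the shift's spread that the margin measures: how near either level comes to the true value is another matter. Worked on this step, -44.1 kcal/mol less 1.7 kcal/mol makes -45.8 kcal/mol, where ωB97M-V/def2-TZVP gives -45.2 kcal/mol; the two values lie 0.6 kcal/mol apart, inside the margin; taken over unchanged, the value at B3LYP-D3(BJ)/def2-SVP would lie 1.1 kcal/mol from the one at ωB97M-V/def2-TZVP.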